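Two bonds have to be made in `[CH:9]#[N+:3][NH-:2].CC[C:4](C(C)(C)C)=[O:1]>>CC[C@@:4]1(C(C)(C)C)[NH:2][N:3]=[CH:9][O:1]1`: C9-O1 and N2-C4. No bond is drawn as breaking outright. O1-C4 drops to a single bond, and C9-N3, drawn triple on the left, is drawn double on the right.

Which atoms carry what at the start? In the smaller partner, C9 bears a hydrogen and is triply bonded to N3, which has the positive formal charge, while N2 bears a hydrogen and the negative formal charge. In the ketone, C4 holds O1 by a double bond and carries an ethyl group and a tert-butyl group. As drawn, from left to right, this step is a 1,3-dipolar cycloaddition of a nitrile imine to a carbonyl group.

What ring does the product contain? C4, N2, N3, C9 and O1 are joined in a ring of five atoms, and C4 keeps both of its alkyl groups.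

Where were the structures found? The saddle point and the minima on both sides were optimised at B3LYP-D3(BJ)/def2-SVP, and every other level here is a single point on those geometries. At the saddle point, the reacting atoms form a ring of five atoms.

That leaves the energies. How high is this saddle point, and how far does the number differ between levels? Unless something else is named, an energy here is an electronic energy at B3LYP-D3(BJ)/def2-SVP in the gas phase and a barrier is counted from the separated molecules.

What does a change of basis set alone do to the barrier? For that change, from B3LYP-D3(BJ)/def2-SVP to B3LYP-D3(BJ)/def2-TZVP//B3LYP-D3(BJ)/def2-SVP the barrier, counted from the separated molecules, rises by 3.5 kcal/mol; both barriers are in electronic energy in the gas phase.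

What does a level with a different functional and a different basis set do? For that change, from B3LYP-D3(BJ)/def2-SVP to M06-2X/6-311+G(d,p)//B3LYP-D3(BJ)/def2-SVP the barrier, counted from the separated molecules, rises by 2.1 kcal/mol; both barriers are in electronic energy in the gas phase.

What, then, are the barriers themselves? With the saddle point and the minima on both sides kept as optimised at B3LYP-D3(BJ)/def2-SVP, the barrier in electronic energy above the separated molecules in the gas phase comes to 5.7 kcal/mol at B3LYP-D3(BJ)/def2-SVP, 9.2 kcal/mol at B3LYP-D3(BJ)/def2-TZVP and 7.8 kcal/mol at M06-2X/6-311+G(d,p).

One question remains: where does the product lie relative to the separated reactants? The geometry's own level gives the step a reaction energy that comes to -49.0 kcal/mol in electronic energy between the separate, relaxed molecules of the two sides at B3LYP-D3(BJ)/def2-SVP in the gas phase. The first single point puts a reaction energy that comes to -43.2 kcal/mol in electronic energy between the separate, relaxed molecules of the two sides at B3LYP-D3(BJ)/def2-TZVP//B3LYP-D3(BJ)/def2-SVP in the gas phase in its place. The second single point gives a reaction energy that comes to -55.7 kcal/mol in electronic energy between the separate, relaxed molecules of the two sides at M06-2X/6-311+G(d,p)//B3LYP-D3(BJ)/def2-SVP in the gas phase.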